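Let us begin with what the forecaster could see: the structures, the bonds that change, the level and the medium. It could see no number of the calculation, no energy, no length, no bond order. So for the moment we stand at the board with the drawing alone, and we write the step out in full: `C[C@@H](c1ccc([N+](=O)[O-])cc1)[CH:9]=[O+:3][BH3-:1]>>C[C@@H](c1ccc([N+](=O)[O-])cc1)[CH2:9][O:3][BH2:1]`.

The step drawn here, read from left to right, is a hydride shift from boron to carbon in the Lewis adduct of a borane and a carbonyl compound.

Let us read the left side slowly. B1 is bonded to O3 and carries two further hydrogens besides H1. B1 has a formal negative charge and O3 a formal positive one. O3 is double-bonded to C9, and C9 carries one hydrogen and the carbon that bears the methyl group and the nitrophenyl group. On the right side, the former H1 sits on C9, O3 is singly bonded to both C9 and B1, and the formal charges are gone. The stereocentre next to C9 is drawn alike on both sides. So B1-H1 breaks, H1-C9 forms, and C9-O3 drops to a single bond.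

Now the forecaster's reasoning. The forecaster pictured H1 moving from B1 to C9 through a cyclic arrangement of boron, oxygen, carbon and hydrogen. The forecaster reasoned that boron on O3 would activate C9, and it thought the nitrophenyl group would make C9 still readier to take the hydride. The forecaster argued that the cost would come from bending those atoms into a cycle and from partly losing the boron-hydrogen bond. It inferred a figure for the barrier from those costs. The forecaster judged that the step would be strongly downhill, since a charge-separated complex would become a neutral product with a strong boron-oxygen bond. It reasoned that such a step should have a transition state that would not be late. The forecaster expected the boron-hydrogen bond to be stretched moderately and the carbon-hydrogen bond to be still long. It guessed a length for each. The forecaster concluded from those two stretches that the transition state would be central.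

Now we turn to the calculation. The level is ωB97M-V/def2-TZVP//B3LYP-D3(BJ)/def2-SVP in the gas phase and the energies are given in electronic energy, unless something else is named; a barrier is counted from the reactant at its lowest located minimum. For the step as a whole the calculation finds a -40.2 kcal/mol reaction energy in electronic energy between the separate, relaxed molecules of the two sides at ωB97M-V/def2-TZVP//B3LYP-D3(BJ)/def2-SVP in the gas phase.

Next we ask how high the climb is. The computed profile has a 14.6 kcal/mol barrier in electronic energy above the reactant at its lowest located minimum at ωB97M-V/def2-TZVP//B3LYP-D3(BJ)/def2-SVP in the gas phase. The blind forecast of 11.0 kcal/mol for the barrier in electronic energy above the reactant at its lowest located minimum at ωB97M-V/def2-TZVP//B3LYP-D3(BJ)/def2-SVP in the gas phase was 3.6 kcal/mol too low.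

Now we take the bond being made. The optimised structure has an H1-C9 distance of 2.14 Å at the transition state. The forecast of 1.50 Å for H1-C9 was 0.64 Å too short. Set beside it stands an H1-C9 distance of 1.10 Å at the product end of the path.

Then comes the bond being lost, B1-H1. Here we begin with a B1-H1 distance of 1.22 Å at the reactant end of the path and come to a B1-H1 distance of 1.24 Å at the transition state. The forecast of 1.38 Å for B1-H1 was 0.14 Å too long.

What is moving as the system crosses the saddle? The saddle point carries a single imaginary frequency of 242i cm-1. Of the stretching of the two forming and breaking bonds in the imaginary mode, H1-C9 makes up 99%. The path has a single stage.

For the bond-by-bond reading, by bond order is meant the Wiberg bond order in the IAO basis, by charge the IAO charge, at B3LYP-D3(BJ)/def2-SVP. The saddle structure shows H1-C9 with a bond order of 0.05 at the transition state and B1-H1 with a bond order of 0.90. Around O3 we read C9-O3 with a bond order of 1.58 and B1-O3 with a bond order of 0.50.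

Which charges do the three atoms of the shift carry? We note a charge of 0.28 e on C9 at the reactant end of the path, then a charge of 0.33 e on C9 at the transition state. For the migrating hydrogen we have a charge of -0.02 e on H1 at the reactant end of the path, then a charge of -0.03 e on H1 at the transition state. Boron shows a charge of -0.25 e on B1 at the reactant end of the path, then a charge of -0.19 e on B1 at the transition state.

How far has each bond moved along its way? H1-C9 stands at 2% of its change in bond order, and B1-H1 stands at 7% of its change in bond order. On average the two forming and breaking bonds stand at 4% of their change in bond order. At the transition state, B1-H1 and H1-C9 are about equally far along.

That brings us to the look of the whole saddle structure: the blind forecast that the transition state would be central does not hold: this is an early transition state.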